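Bonds first, then everything else. `[CoH:3]<-1(<-[CH2:1]=[CH:5]1CN1[C@H](C2CCCCC2)c2ccccc2CC1)(<-[C-]#[O+])(<-[P:4](c1ccccc1)(C)C)<-[C-]#[O+]>>[Co:3](<-[C-]#[O+])([CH2:1][CH2:5]CN1[C@@H](c2c(cccc2)CC1)C1CCCCC1)(<-[C-]#[O+])<-[P:4](C)(c1ccccc1)C`. C5-H3 forms while Co3-H3 and Co3-C5 turn into an agostic contact. The drawing shows an insertion of an alkene into a cobalt-hydrogen bond that gives the linear alkyl. In the starting complex Co3 holds dimethylphenylphosphine and two carbon monoxide ligands. Alongside those ligands sit the hydride H3 and the terminal alkene C1-C5, held side-on by the metal. C5 carries a methylene group that ends at the nitrogen of a tetrahydroisoquinoline, and the ring carbon beside that nitrogen bears a cyclohexyl group. Geometries and energies were taken from a neural network potential, OrbMol v2; OrbMol v2 imitates ωB97M-V/def2-TZVPD, and a small network taught at that level on like steps corrected geometries and energies alike. The alkene starts lined up with the bond from Co3 to H3. At the start P4 stands beside H3 on Co3, and at the end it still stands beside H3. After the transfer, C1 stays on Co3 as the carbon of a primary alkyl. It is not drawn, but at the end H3 and C5 are still held by Co3, an agostic contact.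

The forecaster had the structures, the type of step, the method and a remark on the start, and no number. The forecaster counted a hydride, a side-on alkene, a donating phosphine and two carbonyls on the metal and judged the start saturated. It reasoned that this kind of cobalt-hydrogen bond was fairly weak and hydridic and that the aligned alkene needed little reorganisation, which pointed to a low barrier, with the phosphine's push on the hydride and its firmer hold on the alkene roughly cancelling. It also allowed for some crowding as C5 pyramidalised under its amine-bearing side chain, though it expected that chain to swing away from the phosphine. On energy, the forecaster weighed a new carbon-hydrogen bond and a metal-alkyl bond against the lost metal-hydrogen bond and alkene pi bond, and it judged the exchange favourable. It reasoned that the electron-poor metal, repaid only partly by an agostic contact or the nearby amine, left the step mildly downhill. For the saddle point it pictured a compact three-centre arrangement resembling an agostic alkyl, with Co3-H3 stretched only moderately and C5-H3 still long, well short of a finished bond.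

Now the calculation, energies first. Energies are gas-phase electronic energy, counted from the starting form. This step has a barrier that comes to 1.8 kcal/mol. The barrier is that of a single starting conformer. The guess for the barrier, 8.0 kcal/mol, turned out 6.2 kcal/mol too high. Counted from the start, the final form is 5.9 kcal/mol lower. From that end form the profile shows a barrier of 7.7 kcal/mol for the way back. The forecast of -3.0 kcal/mol for the end minus the start proved 2.9 kcal/mol too high.

Lengths and angles next, with H3 in the middle of the action. C5-H3 goes from 1.63 Å at the saddle point to 1.17 Å at the end. The guess for C5-H3 at the transition state, 1.68 Å, turned out 0.05 Å too long. Co3-H3 runs from 1.47 Å through 1.50 Å in the transition structure to 1.73 Å. On Co3-H3 in the transition state the forecaster offered 1.54 Å, which is 0.04 Å too long. Co3-C5 measures 2.12 Å at the transition state, against 2.19 Å at the start and 2.20 Å at the end. The old alkene carbons are worth a look as well. Co3-C1 moves from 2.06 Å at the saddle point to 1.95 Å at the end. C5-C1 moves from 1.37 Å through 1.40 Å in the transition state to 1.50 Å. At the saddle point the angle C1-Co3-H3 comes to 89°, and the angle Co3-H3-C5 is 85° at the saddle.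

Last, the fine print for these notes. The complex was computed as a singlet at all three points. The electronic energies include no zero-point energy, and a hydrogen moves in this step. In one direction, forward or back, the barrier lies near the method's error. Forms with the ligands rearranged were not computed. No other reactive group of the molecule was examined. Only this one step of the cycle was calculated. The calculation did not choose which carbon ends on cobalt; the drawing set it.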